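The bonds to be made and broken are named by the atom labels of the reaction as drawn: `[CH2:4]=[O+:8][O-:6].O=C1CCC[CH:2]=[C:3]1Cl>>O=C1CCC[C@H:2]2[O:6][O:8][CH2:4][C@@:3]12Cl`. The step drawn here, read from left to right, is a 1,3-dipolar cycloaddition of a carbonyl oxide to an alkene. The new bonds are C4-C3 and O6-C2. No bond breaks outright: C4-O8 drops to a single bond, and C3-C2 drops to a single bond. The carbonyl oxide is a chain of three atoms: C4 is a methylene end, double-bonded to O8, which carries the formal positive charge, and O6 is the terminal oxygen, which carries the formal negative charge. The alkene partner is a six-membered cyclic ketone. C3 of its ring double bond carries a chlorine atom and is bonded to the carbonyl carbon, while C2 carries one hydrogen and is bonded to a ring methylene group. The product is a single neutral bicyclic ketone, with no formal charges. Its new five-membered ring consists of C2, O6, O8, C4 and C3 and shares the C3-C2 bond with the six-membered ring. C4 is a methylene group between O8 and C3. C3 bears the chlorine atom, and C2 bears its hydrogen; both are drawn as stereocentres. The comparison is of electronic energies in the gas phase; by reaction energy is meant the difference between the separate, relaxed molecules of the two sides; the two levels differ in how the energy is computed, not in the structures: the geometries are those of B3LYP-D3(BJ)/def2-SVP. From B3LYP/def2-SVP to B3LYP-D3(BJ)/def2-SVP this step's reaction energy goes from -58.2 kcal/mol to -64.7 kcal/mol; that is a shift of -6.5 kcal/mol. Among the 241 steps counted for this class, shifts run from -6.5 kcal/mol to -4.5 kcal/mol in eight cases of ten, with a median of -5.2 kcal/mol; this step, one of those counted, lies at the lower end of that span. For a further step of this class, take 5.2 kcal/mol off its reaction energy at B3LYP/def2-SVP to estimate the one at B3LYP-D3(BJ)/def2-SVP, usually to within 1.3 kcal/mol, that span's farthest reach from its median; it is the shift's spread that the margin measures: how near either level comes to the true value is another matter. On this step: -58.2 kcal/mol less 5.2 kcal/mol gives -63.4 kcal/mol; at B3LYP-D3(BJ)/def2-SVP the calculation gives -64.7 kcal/mol, 1.3 kcal/mol away, inside the margin.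

How often such an estimate holds was counted on some computed cases of the class; for further cases it may hold less often.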